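Student: For the reaction `CC([CH:4]=[O:9])[NH:2][NH2:8]>>[H]/[N:8]=[N:2]/C(C)[CH2:4][OH:9]`, what has to happen to the bonds, and how high is the barrier at each level of theory?

Tutor: Let us begin with the bonds. C4-H2 and O9-H8 are the two new bonds, while N2-H2 and N8-H8 are the two that break. Now read the left side of the drawing. H2 sits on N2, H8 sits on N8, and C4 and O9 make up the aldehyde group. So each of these two hydrogens leaves the pair of neighbouring nitrogens for the aldehyde group: H2 goes to the carbon C4, and H8 goes to the oxygen O9. On the right side, N2-N8 rises to a double bond and C4-O9 drops to a single bond. N8 keeps its other hydrogen, and the carbon bearing the methyl group stays bonded to N2 and C4. At the saddle point, the reacting atoms form a ring of six atoms: N2, H2, C4, O9, H8 and N8.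

That saddle point and the minima on both sides were optimised at B3LYP-D3(BJ)/def2-SVP, and each other level here is a single point on those geometries. Two questions are open for you now. How high is the barrier of this step, and what is its reaction energy? And what happens to those numbers when the level changes?

The level is B3LYP-D3(BJ)/def2-SVP in the gas phase and the energies are given in electronic energy, unless something else is named; a barrier is counted from the minimum at the reactant end of the path. For this step, the calculation arrives at a barrier in electronic energy above the minimum at the reactant end of the path at B3LYP-D3(BJ)/def2-SVP in the gas phase that comes to 53.4 kcal/mol. Beside that barrier stands a reaction energy of 5.9 kcal/mol in electronic energy between the minima at the two ends of the path at B3LYP-D3(BJ)/def2-SVP in the gas phase.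

Let us take the other levels one at a time, beginning with the one that keeps the basis set of the geometry's own level. This single point yields a barrier in electronic energy above the minimum at the reactant end of the path at B3LYP/def2-SVP//B3LYP-D3(BJ)/def2-SVP in the gas phase that comes to 53.7 kcal/mol. The step also carries a reaction energy of 5.9 kcal/mol in electronic energy between the minima at the two ends of the path at B3LYP/def2-SVP//B3LYP-D3(BJ)/def2-SVP in the gas phase. What is the shift? In electronic energy in the gas phase, the change from B3LYP-D3(BJ)/def2-SVP to B3LYP/def2-SVP//B3LYP-D3(BJ)/def2-SVP moves the barrier, counted from the minimum at the reactant end of the path, by 0.3 kcal/mol, which counts as about the same.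

Then comes the remaining level, whose name differs in both of its parts. Here the calculation arrives at a barrier in electronic energy above the minimum at the reactant end of the path at ωB97M-V/def2-TZVP//B3LYP-D3(BJ)/def2-SVP in the gas phase that comes to 60.4 kcal/mol. With it comes a reaction energy of 6.2 kcal/mol in electronic energy between the minima at the two ends of the path at ωB97M-V/def2-TZVP//B3LYP-D3(BJ)/def2-SVP in the gas phase. And the shift for this last single point? In electronic energy in the gas phase, the change from B3LYP-D3(BJ)/def2-SVP to ωB97M-V/def2-TZVP//B3LYP-D3(BJ)/def2-SVP raises the barrier, counted from the minimum at the reactant end of the path, by 7.0 kcal/mol.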